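Looking at `CCOC(=O)c1ccc(/[N:9]=[CH:8]/[C:4](C)=[N+:7]=[N-:2])cc1>>CCOC(=O)c1ccc(-[n:9]2[cH:8][c:4](C)[n:7][n:2]2)cc1`, the bond I have to make is N9-N2, and no pair of atoms comes apart completely. The step drawn here, read from left to right, is a ring closure of an alpha-diazoimine to a 1,2,3-triazole.

The left side is one open-chain molecule. Its imine nitrogen, N9, carries a benzene ring, and that ring has an ethyl ester at the position para to N9. N9 is double-bonded to C8, a carbon with one hydrogen on it. C8 is joined to C4, the diazo carbon, which also bears a methyl group. The diazo unit is drawn with a positive charge on N7 and a negative charge on N2, and N2 is the bare end of the chain, with no substituent on it. The imine nitrogen at one end of the chain and the diazo end at the other are the two atoms that have to meet.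

The right side is also one molecule, a ring with no formal charges. The new N9-N2 bond closes a five-membered ring of three nitrogens and two carbons: N9, C8, C4, N7 and N2. Written with alternating single and double bonds, the ring tells me how the drawing changes along the old chain: N9-C8 drops to a single bond, C8-C4 rises to a double bond, and C4-N7 drops to a single bond. N9 now has three single bonds, to the benzene ring, to C8 and to N2.

Each reaction energy is the difference between the minima at the two ends of the path: what the product side has, less what the reactant side has; energies, geometries and harmonic frequencies alike come from B3LYP-D3(BJ)/def2-SVP, gas phase; in this class one molecule becomes another; each species counts as an ideal gas at 1 atm, 298.15 K. This step's reaction energy: -20.2 kcal/mol in electronic energy, -16.8 kcal/mol in free energy; the correction is +3.4 kcal/mol. The correction splits into +1.2 kcal/mol from zero-point energy and thermal enthalpy and +2.2 kcal/mol from the entropy term. Taking every class together, over 550 computed steps in which one molecule becomes another, none larger than 23 non-hydrogen atoms, +0.7 kcal/mol is the median correction, and from -1.8 kcal/mol to +3.6 kcal/mol lie four in five; a step of an unknown class can go by this: add 0.7 kcal/mol to its electronic reaction energy, give or take 2.9 kcal/mol. Narrowed to this class (38 counted steps) the median correction is +3.4 kcal/mol and four in five fall between +2.9 kcal/mol and +3.9 kcal/mol; this step's own correction lies inside that range. On a further step of the class the estimate of the reaction energy in free energy is its electronic reaction energy plus 3.4 kcal/mol, give or take 0.5 kcal/mol, as far as that range reaches from the median; the margins told here describe the correction's spread, not the reaction energy's accuracy. Worked on this step, the rule by the count of molecules gives -19.5 kcal/mol; computed: -16.8 kcal/mol; 2.7 kcal/mol apart, inside the count's margin of 2.9 kcal/mol. The class's rule on this step: -20.2 kcal/mol plus 3.4 kcal/mol gives -16.8 kcal/mol, which is the computed value to the tenth; here the class's rule comes nearer.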